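Let me start at the reactant end of the path. I write the step down as drawn: `COC(=O)[N:2]=[N+:9]=[N-:5].Clc1ccc([C:8]#[CH:4])cc1>>COC(=O)[n:2]1[n:9][n:5][c:8](-c2ccc(Cl)cc2)[cH:4]1`. I read the left side. Two molecules stand there. One holds a chain of three nitrogens, N2, N9 and N5. N2 carries the ester group, a carbonyl with a methoxy on it. N9 bears the formal plus charge. N5 bears the formal minus charge and stands at the end of the chain. The other molecule has a triple bond between C8 and C4. C8 carries the ring with the chlorine, which stands para to that carbon. C4 carries one hydrogen.

Now the right side. The product holds a new ring of five atoms. Going round it, I meet N2, N9, N5, C8 and C4. N2 keeps the ester group. C8 keeps the chlorine-bearing ring. C4 keeps its hydrogen. Two bonds form: N2-C4 and N5-C8. I commit to that list.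

The step drawn here, read from left to right, is a 1,3-dipolar cycloaddition of an azide to an alkyne.

I fix my terms now. Here the level is B3LYP-D3(BJ)/def2-SVP in the gas phase, energies are told in electronic energy and a barrier is measured from the complex of the two partners, save where something else is named. Charges are IAO charges and bond orders are Wiberg bond orders in the IAO basis.

Where does the transition state lie? The transition state comes at 33% of the stretch of the path in which the bonds change. At that spot I look at N2 and C4, then at N5 and C8: the point at 33% of the stretch of the path in which the bonds change has an electronic energy at B3LYP-D3(BJ)/def2-SVP in the gas phase of 22.2 kcal/mol above the complex of the two partners, with 2.16 Å for N2-C4 (bond order 0.27), 2.25 Å for N5-C8 (0.27). The calculation gives a 22.2 kcal/mol barrier above the complex of the two partners, in electronic energy at B3LYP-D3(BJ)/def2-SVP in the gas phase. Beside it stands a 26.0 kcal/mol barrier above the complex of the two partners, in electronic energy at ωB97M-V/def2-TZVP//B3LYP-D3(BJ)/def2-SVP in the gas phase.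

Which of N2-C4 and N5-C8 has come further at the transition state? N2-C4 and N5-C8 are about equally far along at the transition state. How far have the two forming bonds come by then, in bond order? The two forming bonds have made 22% of their change in bond order at the transition state, on average: by that measure (under 40% early, over 60% late) it is early; where it lies on the way, in per cent of the stretch, is another measure.

Do N2-C4 and N5-C8 change together, or one after the other? Along the path N2-C4 and N5-C8 change together. I take each bond in turn. N2-C4 has made half of its change by 58% of the stretch of the path in which the bonds change. N5-C8 has made half of its change by 58% of that stretch. Along the path the bonds change in one stage.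

Then I read N2-C4 and N5-C8 again: the point at 73% of the stretch of the path in which the bonds change has an electronic energy at B3LYP-D3(BJ)/def2-SVP in the gas phase of 3.2 kcal/mol below the complex of the two partners, with 1.76 Å for N2-C4 (bond order 0.83), 1.73 Å for N5-C8 (0.86). At 73% of that stretch the path is not yet at its end: the energy there lies 59.2 kcal/mol above the minimum at the product end of the path. I close with a reaction energy that comes to -62.4 kcal/mol between the minima at the two ends of the path, in electronic energy at B3LYP-D3(BJ)/def2-SVP in the gas phase.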